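What has to break in `CC(=O)[C:7]1=[C:3](C(C)(C)C)[O:10][C:4](=[O:6])[C:8]1=[O:9]>>CC(=O)[C:7]([C:3](C(C)(C)C)=[O:10])=[C:8]=[O:9].[C-:4]#[O+:6]`? Two bonds, O10-C4 and C4-C8, and none forms as drawn. In the five-membered ring of the reactant, C4 stands between O10 and C8 and carries O6. With both bonds broken, C4 and O6 stand apart as a molecule of their own, and C4-O6 rises to a triple bond. What remains of the ring is an open chain: O10-C3 rises to a double bond, C7-C3 drops to a single bond, and C8-C7 rises to a double bond. The tert-butyl group stays on C3, the acetyl group on C7. The step drawn here, read from left to right, is a loss of carbon monoxide from a furan-2,3-dione to an alpha-oxoketene.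

A sceptic wants two things known about this step. How high is its saddle point? And how far does that number differ from one level to another? A barrier is always a barrier at some level, so the level has to be named. The saddle point and the minima on both sides were optimised at B3LYP-D3(BJ)/def2-SVP in the gas phase, and every other level here is a single point on those geometries. Unless something else is named, an energy here is an electronic energy at B3LYP-D3(BJ)/def2-SVP in the gas phase, and a barrier is counted from the reactant at its lowest located minimum.

Before any height is accepted, the size of each shift has to be known. Start with the level that differs from the geometry's own in functional and in basis set. Set against B3LYP-D3(BJ)/def2-SVP, B3LYP/6-31G(d)//B3LYP-D3(BJ)/def2-SVP moves the barrier, counted from the reactant at its lowest located minimum, by 0.9 kcal/mol, which counts as about the same, both in electronic energy in the gas phase (this shift includes the effect of dropping the dispersion correction). Next comes the level that keeps the functional of the geometry's own level and changes the basis set alone. Set against B3LYP-D3(BJ)/def2-SVP, B3LYP-D3(BJ)/def2-TZVP//B3LYP-D3(BJ)/def2-SVP lowers the barrier, counted from the reactant at its lowest located minimum, by 4.2 kcal/mol, both in electronic energy in the gas phase.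

What, then, is the height of the saddle point at each level? With the saddle point and the minima on both sides kept as optimised at B3LYP-D3(BJ)/def2-SVP, the barrier in electronic energy above the reactant at its lowest located minimum in the gas phase comes to 33.2 kcal/mol at B3LYP-D3(BJ)/def2-SVP, 32.3 kcal/mol at B3LYP/6-31G(d) and 29.0 kcal/mol at B3LYP-D3(BJ)/def2-TZVP.

One question is still open: how far apart do the two sides of the drawn step lie, with the furan-2,3-dione on one side and the alpha-oxoketene and carbon monoxide on the other? For the geometry's own level the answer is a 20.8 kcal/mol reaction energy in electronic energy between the separate, relaxed molecules of the two sides at B3LYP-D3(BJ)/def2-SVP in the gas phase. Beside it stands a 17.5 kcal/mol reaction energy in electronic energy between the separate, relaxed molecules of the two sides at B3LYP/6-31G(d)//B3LYP-D3(BJ)/def2-SVP in the gas phase. The remaining level brings a 13.1 kcal/mol reaction energy in electronic energy between the separate, relaxed molecules of the two sides at B3LYP-D3(BJ)/def2-TZVP//B3LYP-D3(BJ)/def2-SVP in the gas phase.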